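I have one step in front of me, and I read it from the structures: `c12c(ccc(F)c1C)[nH]c(-c1ccc(cc1C)OCCCN1[C@@H]3[C@H]1C[N:1](C3)CCC[CH2:4][Br:8])n2>>c1cc(F)c(c2c1[nH]c(n2)-c1ccc(cc1C)OCCCN1[C@@H]2C[N+:1]3([CH2:4]CCC3)C[C@@H]21)C.[Br-:8]`. As drawn, the step is a cyclisation in which an amine expels bromide from its own chain. The forecaster thought of a favourable five-membered closure straight away. I count the new ring in the product: N1 and four carbons, so five atoms. Now I follow the forecaster one step at a time.

The forecaster reasoned that N1 was a fairly nucleophilic amine. It reasoned that C4 was an accessible primary carbon and that bromide would leave well. The forecaster reasoned that the tether kept N1 near C4, so the entropy cost should be small.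

Next I look at the charges. The reactant is neutral. The products are a cation and a bromide anion. The forecaster argued that nothing in the gas phase would support those charges. It reasoned that only their mutual attraction would pay for separating them. The forecaster expected that to cost energy at the saddle point. It reasoned that preorganisation would keep the barrier below that of simple intermolecular cases.

Then the geometry. The forecaster expected C4-Br8 to be well stretched at the transition state. It expected N1-C4 to be fairly advanced, but it also expected that bond to stay clearly longer than in the product. The forecaster guessed one free energy barrier, one length for N1-C4 and one length for C4-Br8.

I leave the forecast there and open the calculation. Behind geometries and energies stands OrbMol v2, a neural network potential. Counting starts at the starting minimum, with gas-phase free energy (298 K and 1 atm, low modes after Grimme).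

I begin with the height. The calculation puts the step at a barrier of 18.3 kcal/mol. The blind forecast of 20.5 kcal/mol for the barrier came out 2.2 kcal/mol too high. For the step as a whole I have a reaction energy that comes to -2.9 kcal/mol from one end of the path to the other, with the products together as an ion pair. The path began from a single initial conformer.

How far have the two changing bonds come at the transition state? Wiberg bond orders come from GFN2-xTB. The computed structure has N1-C4 with a bond order of 0.27 in the transition structure and C4-Br8 with a bond order of 0.60.

I turn to the lengths, beginning with the bond to bromine. The reactant has a C4-Br8 distance of 1.96 Å at the start of the path. The saddle point has C4-Br8 at 2.45 Å at the saddle point. The forecast of 2.55 Å for C4-Br8 lay 0.10 Å too long.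

The new bond comes next. The product has N1-C4 measuring 1.50 Å at the product end. The saddle point has N1-C4 at 2.12 Å in the transition state. The guess of 2.06 Å for N1-C4 proved 0.06 Å too short. The potential mimics ωB97M-V in def2-TZVPD.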